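Which bonds have to be made and broken in `Fc1ccccc1-c1cccc[n:6]1.C[C:9](=[O:3])[O:8][OH:5]>>Fc1ccccc1-c1cccc[n+:6]1[O-:5].C[C:9]([OH:3])=[O:8]`?

The step drawn here, read from left to right, is an oxidation of a pyridine at nitrogen to its N-oxide by a peracid.

Two bonds have to be made, N6-O5 and H5-O3, and two have to be broken, O5-H5 and O5-O8. Let us take the molecules one at a time, starting on the left. The first is a pyridine whose ring nitrogen is N6. One ring carbon next to N6 carries a fluorophenyl ring, with the fluorine on the carbon neighbouring the link between the two rings. The other ring carbon next to N6 carries a hydrogen. Beside this molecule stands peracetic acid, the peracid of the step. Its chain runs from C9 through O8 and O5 to H5, and O3 is the oxygen double-bonded to C9. A methyl group stands on C9.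

Now the right-hand side. The first product is the N-oxide of that pyridine: O5 is bonded to N6 alone, N6 bears a formal positive charge and O5 a formal negative charge. The second product is acetic acid, in which the former H5 is bonded to O3, giving a hydroxyl group. As drawn, C9-O3 drops to a single bond and O8-C9 rises to a double bond, making O8 the carbonyl oxygen of the acid.

Throughout this class two molecules become two others; energies, geometries and harmonic frequencies alike come from B3LYP-D3(BJ)/def2-SVP, gas phase; both reaction energies are differences between the separate, relaxed molecules of the two sides, product side less reactant side. The correction of this step is +0.6 kcal/mol: its reaction energy is -23.5 kcal/mol in electronic energy and -22.9 kcal/mol with zero-point energy. Zero-point energy is what vibrations hold even at absolute zero: the correction is the product side's zero-point energy less the reactant side's. Taking every class together, over 2,071 computed steps in which two molecules become two others, none larger than 23 non-hydrogen atoms, around a median of +1.2 kcal/mol, four in five of the corrections lie from -0.2 kcal/mol to +1.8 kcal/mol; for a step whose class is not counted, that gives: electronic reaction energy plus 1.2 kcal/mol, margin 1.4 kcal/mol. A step run backwards has the opposite correction, though, so that estimate holds only for steps like those counted. Set apart as this class, 58 counted steps show a median correction of +0.6 kcal/mol, with +0.5 kcal/mol to +0.7 kcal/mol for four in five; this step lies inside that range. Knowing the class sharpens the estimate: add 0.6 kcal/mol to the electronic reaction energy of a further step to reach the one with zero-point energy, margin 0.1 kcal/mol (how far that range reaches from its median); the margins told here describe the correction's spread, not the reaction energy's accuracy. This step by the coarser rule: -22.3 kcal/mol, against -22.9 kcal/mol from the calculation, a gap of 0.6 kcal/mol, inside that rule's margin of 1.4 kcal/mol. The class's rule on this step: -23.5 kcal/mol plus 0.6 kcal/mol gives -22.9 kcal/mol, which is the computed value to the tenth; on this step the class's rule is the closer of the two.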